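On seeing `[H]/N=[C:1](N)\[CH:4]=[C:9](\N)[CH:3]=O>>[H]/N=[C:1](/N)[CH:3]=O.N[C:9]#[CH:4]`, the forecaster thought of a one-step rearrangement with fragmentation. Read off the drawing, the starting molecule is a chain of four carbons. C1 carries two nitrogens, one doubly bonded and one as an amino group, and it is joined to C4. C4 bears one hydrogen and is doubly bonded to C9. C9 carries an amino group and the formyl carbon C3.

What must change to reach the two products? C1-C3 forms, while C1-C4 and C9-C3 break, and C9-C4 rises to a triple bond. One product keeps C1 with its two nitrogens and now holds the formyl group. The other is the small alkyne made of C4, C9 and the amino group on C9. The reacting atoms C1, C4, C9 and C3 form a ring of four atoms at the transition state.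

How much should such a shift cost? The forecaster judged that a shift across four centres would be electronically unfavourable. It reasoned that the amino group on C9 would soften this somewhat by pushing electron density toward that carbon. It also reasoned, mistakenly, that the nitrogens on C1 would make that carbon nucleophilic enough to approach C3; an amidine carbon is in fact electrophilic. The forecaster concluded that breaking two sigma bonds while closing a four-membered ring would still be dear.

What should the two breaking bonds look like at the top of the path? The forecaster expected both to be stretched but still present. It reasoned that C9-C3 would be the more stretched of the two, with the amino group on C9 aiding its cleavage.

Where on the path should that top lie? The forecaster pictured C1-C3 partly made and C9-C4 partway to a triple bond. It inferred a structure roughly midway between reactant and products.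

The energies settle the first question. Barriers are counted from the minimum at the reactant end of the path; unless something else is named they are given in electronic energy, in the gas phase, at ωB97M-V/def2-TZVP//B3LYP-D3(BJ)/def2-SVP. Over the whole step the calculation arrives at a reaction energy in electronic energy between the minima at the two ends of the path at ωB97M-V/def2-TZVP//B3LYP-D3(BJ)/def2-SVP in the gas phase that comes to 35.9 kcal/mol. The climb itself comes out as a barrier of 94.1 kcal/mol in electronic energy above the minimum at the reactant end of the path at ωB97M-V/def2-TZVP//B3LYP-D3(BJ)/def2-SVP in the gas phase. The blind forecast of 46.0 kcal/mol for the barrier in electronic energy above the minimum at the reactant end of the path at ωB97M-V/def2-TZVP//B3LYP-D3(BJ)/def2-SVP in the gas phase was 48.1 kcal/mol too low.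

What kind of structure stands at the head of that climb? The optimised structure has a single imaginary frequency of 821i cm-1, and the path has a single stage.

Now the lengths of the bonds that break. The bond joining the amidine carbon to the alkene carbon has C1-C4 at 1.48 Å at the reactant end of the path and C1-C4 at 2.12 Å at the transition state. The forecast of 2.05 Å for C1-C4 was 0.07 Å too short, which counts as a hit. The bond holding the formyl carbon has C9-C3 at 1.49 Å at the reactant end of the path and C9-C3 at 1.59 Å at the transition state. The forecast of 2.15 Å for C9-C3 was 0.56 Å too long. Set side by side, C1-C4 at the transition state, 2.12 Å, is longer than C9-C3, 1.59 Å.

And the bond that forms? The optimised geometry gives C1-C3 at 1.76 Å at the transition state, set against C1-C3 at 1.51 Å at the product end of the path.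

Which bonds carry the motion across the top? Of the stretching of the three forming and breaking bonds in the imaginary mode, C1-C3 makes up 44%. Of the stretching of the three forming and breaking bonds in the imaginary mode, C1-C4 makes up 31%. Of the stretching of the three forming and breaking bonds in the imaginary mode, C9-C3 makes up 26%.

Bond orders answer the last question. The charges are IAO charges and the bond orders are of Wiberg's kind, in the IAO basis, at B3LYP-D3(BJ)/def2-SVP. The computed structure has C1-C3 with a bond order of 0.62 at the transition state, C1-C4 with a bond order of 0.27 and C9-C3 with a bond order of 0.75. The pair of alkyne carbons shows C9-C4 with a bond order of 1.86. How far has each bond come? C1-C3 has covered 64% of the way to its product bond order. For the bond to the alkene carbon, C1-C4 has covered 74% of the way to its product bond order. The remaining bond gives a third figure: C9-C3 has covered 28% of the way to its product bond order. On average the three forming and breaking bonds stand at 55% of their change in bond order, and the calculation has a synchronicity of 0.75 at the transition state. The blind forecast that the transition state would be central holds: the transition state is central.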